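`c1ccc([N-:9][N+:5]#[CH:3])cc1.OC[C:2]#[CH:7]`

A phenyl ring sits on N9 and a hydroxymethyl group on C2, while the other two reacting carbons, C3 and C7, each carry one hydrogen: `c1ccc([N-:9][N+:5]#[CH:3])cc1.OC[C:2]#[CH:7]>>OC[c:2]1[cH:3][n:5][n:9](-c2ccccc2)[cH:7]1`. The step drawn here, read from left to right, is a 1,3-dipolar cycloaddition of a nitrile imine to an alkyne. In `[CH:3]#[N+:5][N-:9]c1ccccc1`, N9 carries the negative charge and N5 the positive charge; N5 is bonded to N9 and joined to C3 by a triple bond. The partner, `[CH:7]#[C:2]CO`, is an alcohol in which C2 is joined to C7 by a triple bond. Two bonds form: C3-C2 joins the one carbon of the nitrile imine to the alkyne carbon with the hydroxymethyl group, and N9-C7 joins the nitrogen with the phenyl ring to the alkyne carbon with the hydrogen. C3-N5 and C2-C7, triple bonds on the left of the drawing, stand as ring bonds in `OCc1cnn(-c2ccccc2)c1`, a pyrazole with five ring atoms. The product as drawn carries no formal charge. Nothing was optimised in a solvent model: the gas-phase geometries are kept, and the energy in such a model is computed on them as they are; barriers are told in electronic energy, at B3LYP-D3(BJ)/def2-SVP; every barrier is taken from the separated molecules. For this step a barrier of 4.6 kcal/mol in the gas phase stands beside one of 5.5 kcal/mol in a conductor-like polarizable continuum model of toluene; the shift with the change of medium is +0.9 kcal/mol. Taking the 341 counted steps of the class together, a median shift of +1.2 kcal/mol is found, and a span of +0.8 kcal/mol to +1.7 kcal/mol for eight of ten; this step, itself counted, lies within that span. If a further step of this class is in question, the estimate of the barrier in the conductor-like model of toluene is the value in the gas phase plus 1.2 kcal/mol, in most cases within 0.5 kcal/mol, the span's greatest distance from the median; the margin takes up the spread of the shift: how near a continuum model comes to a real solvent is another matter. This step's barrier by the rule is 4.6 kcal/mol plus 1.2 kcal/mol, which is 5.8 kcal/mol, while the conductor-like model of toluene gives 5.5 kcal/mol, and that leaves 0.3 kcal/mol, inside the margin; without the 1.2 kcal/mol of the rule the gap is 0.9 kcal/mol.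

How often such an estimate holds was counted on some computed cases of the class; for further cases it may hold less often.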